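`O=[C:5]1[N:9](COC(F)(F)F)[C:6](=O)[N:8]1COC(F)(F)F`

The reactant is a four-membered ring of alternating carbon and nitrogen atoms. C5 and C6 each carry a doubly bonded oxygen. N8 and N9 each carry a methylene group, and that methylene leads through an oxygen to a trifluoromethyl group. The two halves of the ring bear identical groups, and every reacting atom is a ring atom. The reaction as drawn is `O=[C:5]1[N:9](COC(F)(F)F)[C:6](=O)[N:8]1COC(F)(F)F>>O=[C:5]=[N:9]COC(F)(F)F.O=[C:6]=[N:8]COC(F)(F)F`. As drawn, from left to right, this step is an uncatalysed gas-phase cycloreversion of an isocyanate dimer (a 1,3-diazetidine-2,4-dione). Two ring bonds break, N9-C6 and C5-N8. N9-C5 rises to a double bond, and N8-C6 rises to a double bond. Each product is drawn as `O=C=NCOC(F)(F)F`, and the two are the same structure.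

Several questions stay open. How high is the saddle point between these two ends? How does that height read in each kind of energy? From which minimum does the count begin, and where does the step end?

A barrier is one saddle point quoted against one zero, and the convention needs stating at the outset. What follows is electronic energy at ωB97M-V/def2-TZVP on geometries from B3LYP-D3(BJ)/def2-SVP in the gas phase wherever nothing else is named, with each barrier counted from the reactant at its lowest located minimum. The step carries a barrier of 37.9 kcal/mol in electronic energy above the reactant at its lowest located minimum at ωB97M-V/def2-TZVP//B3LYP-D3(BJ)/def2-SVP in the gas phase.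

The first correction is the zero-point term, which leaves the step with a barrier of 35.7 kcal/mol in electronic energy with zero-point energy above the reactant at its lowest located minimum at ωB97M-V/def2-TZVP//B3LYP-D3(BJ)/def2-SVP in the gas phase. The thermal terms of the enthalpy come next, and the step now has a barrier of 36.1 kcal/mol in enthalpy above the reactant at its lowest located minimum at ωB97M-V/def2-TZVP//B3LYP-D3(BJ)/def2-SVP in the gas phase. Free energy is the next stop on this ladder, and the harmonic treatment of every mode yields a barrier of 33.8 kcal/mol in free energy (harmonic, 1 atm) above the reactant at its lowest located minimum at ωB97M-V/def2-TZVP//B3LYP-D3(BJ)/def2-SVP in the gas phase. What happens when the low modes are treated differently? The treatment after Grimme yields a barrier of 34.5 kcal/mol in free energy (low modes after Grimme, 1 atm) above the reactant at its lowest located minimum at ωB97M-V/def2-TZVP//B3LYP-D3(BJ)/def2-SVP in the gas phase.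

The standard state remains. The standard state of a free energy is the reference pressure or concentration at which each species is taken, for a dissolved species a fixed molar concentration. With the molar standard state, the harmonic treatment yields a barrier of 33.8 kcal/mol in free energy (harmonic, 1 M) above the reactant at its lowest located minimum at ωB97M-V/def2-TZVP//B3LYP-D3(BJ)/def2-SVP in the gas phase. On the same standard state, the treatment after Grimme yields a barrier of 34.5 kcal/mol in free energy (low modes after Grimme, 1 M) above the reactant at its lowest located minimum at ωB97M-V/def2-TZVP//B3LYP-D3(BJ)/def2-SVP in the gas phase.

Up to here the zero has been the reactant at its lowest located minimum. The path itself has a minimum at its reactant end, and that is a starting point of its own. Counted from there, the step has a barrier of 38.0 kcal/mol in electronic energy above the minimum at the reactant end of the path at ωB97M-V/def2-TZVP//B3LYP-D3(BJ)/def2-SVP in the gas phase.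

Now to the product end of the path. The step ends on a reaction energy of 9.6 kcal/mol in electronic energy between the minima at the two ends of the path at B3LYP-D3(BJ)/def2-SVP in the gas phase. The path also carries a reaction energy of 11.6 kcal/mol in electronic energy between the minima at the two ends of the path at ωB97M-V/def2-TZVP//B3LYP-D3(BJ)/def2-SVP in the gas phase.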